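The bonds at stake in `c1(ccc(cc1)[C@]1(C)C(C(OC)=O)=C(NC(=N1)c1nccs1)CO[CH:6]C(F)(F)F)F.C([CH:4]=[CH2:3])#N>>O([C@H:6]([CH2:3][CH:4]C#N)C(F)(F)F)CC1NC(c2nccs2)=N[C@@](c2ccc(cc2)F)(C)C=1C(OC)=O` are C6-C3 and C3-C4: C6-C3 forms, and C3-C4 falls to a single bond. As drawn, the step is an addition of a carbon radical to an alkene that bears an acceptor group. In the substrate, C6 is the carbon that carries the unpaired electron; it bears one hydrogen, the ether oxygen and the trifluoromethyl group. The ester group, the thiazole ring and the fluorophenyl ring lie several bonds away from C6. In the acrylonitrile, C3 is the methylene end of the alkene, and its neighbour C4 bears the cyano group. In the product, C6 is a stereocentre and C4 carries the unpaired electron beside the cyano group. How close do C6 and C3 come at the transition state, and how far has C3-C4 stretched there? In the reactant, the alkene has C3-C4 at 1.33 Å at the reactant end. The transition state shows C6-C3 measuring 2.27 Å at the saddle point and a C3-C4 distance of 1.36 Å at the saddle. The product has C6-C3 measuring 1.54 Å at the product end of the path and a C3-C4 distance of 1.49 Å at the product end of the path. How high is the barrier to that transition state, and where does the step come out in energy? As for energies, counting starts at the two partners' complex, in gas-phase electronic energy. Both geometries and energies were obtained with a neural network potential named OrbMol v2. The calculation gives a 5.8 kcal/mol barrier. The step as drawn comes with a reaction energy of -24.6 kcal/mol from the first minimum to the last. The barrier is counted from one conformer and arrangement of the partners, and a lower one may exist. The potential approximates ωB97M-V in def2-TZVPD.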